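The dipole `Br[C:6]#[N+:1][O-:3]` is a chain of three reacting atoms. C6 at one end carries a bromine atom, N1 stands in the middle with a formal positive charge, and O3 at the other end bears the formal negative charge. The alkene `C[C:4](C)=[CH2:8]` has two unlike ends. C4 carries two methyl groups, and C8 is a methylene carbon with hydrogen atoms alone. Each end of the dipole can join either end of the alkene, and this is the fork. On the substituted carbon at oxygen path, C6-C8 forms and O3-C4 forms, which gives `C[C:4]1(C)[O:3][N:1]=[C:6](Br)[CH2:8]1`. On the substituted carbon at carbon path, C6-C4 forms and O3-C8 forms, which gives `C[C:4]1(C)[C:6](Br)=[N:1][O:3][CH2:8]1`. Both products are rings of five atoms. In the one, the carbon with the two methyl groups stands next to the ring oxygen; in the other, it stands next to the carbon that bears bromine.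

From the structures alone, the forecaster reasoned that two effects would point the same way. It reasoned that the methyl groups should push the electron density of the double bond toward the methylene end. The forecaster thought that the carbon end of the dipole would be the better partner for that end. The carbon-carbon bond was therefore expected to join the dipole carbon to the methylene carbon, and the oxygen would then close onto the carbon with the methyl groups. The forecaster argued that bromine and the two methyl groups would get in each other's way where the other carbon-carbon bond forms, and it reasoned that the small oxygen end should tolerate the methyl groups. The forecaster expected that the path with the substituted carbon at oxygen would have the lower barrier, and the gap between the paths was expected to be clear but moderate.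

A convention for the energies comes before any of them: unless something else is named, an energy here is an electronic energy at ωB97M-V/def2-TZVP on geometries from B3LYP-D3(BJ)/def2-SVP in the gas phase, and a barrier is counted from the separated molecules. On the order of the two barriers, the blind forecast that the substituted carbon at oxygen path would have the lower barrier holds: the barrier in electronic energy above the separated molecules at ωB97M-V/def2-TZVP//B3LYP-D3(BJ)/def2-SVP in the gas phase on the substituted carbon at carbon path, 13.2 kcal/mol, is higher than that on the substituted carbon at oxygen path, 9.9 kcal/mol. The blind forecast of 3.0 kcal/mol for the gap by which the substituted carbon at oxygen path would lie below the other, both barriers taken in electronic energy above the separated molecules at ωB97M-V/def2-TZVP//B3LYP-D3(BJ)/def2-SVP in the gas phase, came out 0.3 kcal/mol too small, which counts as a hit.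

Stated directly, the barrier in electronic energy above the separated molecules at ωB97M-V/def2-TZVP//B3LYP-D3(BJ)/def2-SVP in the gas phase of the substituted carbon at oxygen path lies 3.3 kcal/mol below that of the substituted carbon at carbon path. Within the calculation, the substituted carbon at oxygen path is favoured over the substituted carbon at carbon path, of the paths computed. The product sides differ as well: the reaction energy in electronic energy between the separate, relaxed molecules of the two sides at ωB97M-V/def2-TZVP//B3LYP-D3(BJ)/def2-SVP in the gas phase on the substituted carbon at oxygen path, -60.7 kcal/mol, is lower than that on the substituted carbon at carbon path, -56.6 kcal/mol.

The next question is what sets the two saddle points apart, each of which has its reacting atoms in a ring of five. For what follows, the bond orders are of Wiberg's kind, in the IAO basis and the charges are IAO charges, at B3LYP-D3(BJ)/def2-SVP. As to position along the path, the transition state is early in both paths. In some respects the calculation finds no contrast: the two paths are about the same in the mean share of their change in bond order that the two forming bonds have made and the charge on C6, all at the transition state. How evenly the bonds change is one point of difference, for the synchronicity at the transition state of the substituted carbon at oxygen path, 0.81, is smaller than that at the transition state of the substituted carbon at carbon path, 0.94. The oxygen end of the dipole is another: the charge on O3 at the transition state of the substituted carbon at oxygen path, -0.33 e, is more negative than that at the transition state of the substituted carbon at carbon path, -0.29 e. The alkene carbons on the one path show C8 with a charge of -0.32 e at the transition state of the substituted carbon at oxygen path and C4 with a charge of 0.08 e. Those on the other path show C8 with a charge of -0.26 e at the transition state of the substituted carbon at carbon path and C4 with a charge of 0.03 e. At the level of the geometries themselves, the barrier in electronic energy above the separated molecules at B3LYP-D3(BJ)/def2-SVP in the gas phase on the substituted carbon at carbon path, 7.9 kcal/mol, is higher than that on the substituted carbon at oxygen path, 4.9 kcal/mol.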